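Notes to self, groups at the reacting atoms straight from the drawing: `CCOC(=O)[C:5](=[O:1])[CH:4]=[C:10]=[O:9].C1C[C:8](=[O:7])C1>>CCOC(=O)[C:5]1=[CH:4][C:10](=[O:9])[O:7][C:8]2(CCC2)[O:1]1`. As drawn, from left to right, this step is a [4+2] cycloaddition of an alpha-oxoketene with a carbonyl compound to a 1,3-dioxin-4-one. In the oxoketene, the ethyl ester group sits on C5, the ketone carbon, and O1 is the ketone oxygen. Next to it comes the ketene unit: C4 carries one hydrogen, and C10 is the central ketene carbon, with O9 as its oxygen. The partner molecule is cyclobutanone, a four-membered carbon ring holding one ketone group. Its carbonyl carbon is C8 and its carbonyl oxygen is O7, and C8 carries two ring methylene groups. Two bonds form, and each joins a carbon of one molecule to an oxygen of the other. O1-C8 forms between the ketone oxygen of the oxoketene and the carbonyl carbon of cyclobutanone. C10-O7 forms between the central ketene carbon and the cyclobutanone oxygen. No pair of bonded atoms comes apart as drawn; the change on the old links is one of bond order. O1-C5 drops to a single bond. C8-O7 drops to a single bond. C4-C10 drops to a single bond. C5-C4 rises to a double bond. The product side holds one molecule. Its new ring has six members, two of them oxygen atoms. C8 is now a spiro carbon, shared by the new ring and the cyclobutane ring, and it carries both O1 and O7. C10 is now the carbonyl carbon of a cyclic ester. The class is one in which two molecules become one; a single level serves throughout, B3LYP-D3(BJ)/def2-SVP in the gas phase, for geometries and harmonic frequencies too; each reaction energy is the difference between the separate, relaxed molecules of the two sides: what the product side has, less what the reactant side has; each species counts as an ideal gas at 1 atm, 298.15 K. A correction of +19.6 kcal/mol leads from this step's reaction energy of -27.1 kcal/mol in electronic energy to -7.5 kcal/mol in free energy. Two molecules end as one, so free motion has turned into vibration: the entropy term alone comes to +16.0 kcal/mol; zero-point energy and thermal enthalpy make up the other +3.6 kcal/mol of the correction. Over 22,021 computed steps of every class in which two molecules become one (up to 28 non-hydrogen atoms), around a median of +18.1 kcal/mol, four in five of the corrections lie from +16.1 kcal/mol to +19.7 kcal/mol; without a class to go by, the estimate is the electronic reaction energy plus 18.1 kcal/mol, give or take 2.0 kcal/mol. That margin comes from the classes counted, most of them cycloadditions, and does not hold for every class: many steps that join two molecules add only about 15 kcal/mol. In this one class 473 steps are counted: median correction +19.7 kcal/mol, four fifths of them between +18.8 kcal/mol and +20.5 kcal/mol; this step's own correction lies inside that range. The class's rule gives a further step's reaction energy in free energy as its electronic reaction energy plus 19.7 kcal/mol, give or take 0.9 kcal/mol (how far that range reaches from its median); a margin here is on the correction alone, not on the reaction energy's own accuracy. For this step the count of molecules alone leads to -9.0 kcal/mol, the calculation to -7.5 kcal/mol: a gap of 1.5 kcal/mol, inside the count's margin of 2.0 kcal/mol. With the class known, -27.1 kcal/mol plus 19.7 kcal/mol comes to -7.4 kcal/mol, which leaves 0.1 kcal/mol to the computed -7.5 kcal/mol, inside the class's margin of 0.9 kcal/mol; here the class's rule comes nearer.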